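The question is how high the barrier of `n1ccc(n[c:4]1[Cl:6])C(=O)c1ccc(C#N)cc1.[c:3]1(ccc(F)cc1)[O-:7]>>c1(C(=O)c2ccc(cc2)C#N)ccn[c:4](n1)[O:7][c:3]1ccc(cc1)F.[Cl-:6]` is and how long the two changing bonds are at its transition state. The forecaster could see the structures, the bonds that change, the level, the medium and what was asked; it could see no number of the calculation. The drawing shows an attack by an anion on a halogen-bearing aromatic carbon. As drawn, C4-O7 forms and C4-Cl6 breaks, and both bonds sit on C4 of the substrate.

The forecaster reasoned that C4 lay between the two ring nitrogens and that both could carry the negative charge on addition. It reasoned that the para-cyanobenzoyl group would pull further density out of the ring and spread the charge. In the gas phase the forecaster pictured a bare anion meeting a very electron-poor ring. The forecaster expected the two partners to lie in a stabilised minimum held by ion-dipole attraction. Losing some of the concentrated charge on oxygen should cost energy, and so should the pucker of the ring at C4. The new bond should pay that back quickly, and the anion should gain delocalisation into the ring and, the forecaster mistakenly thought, the carbonyl group, which sits meta to C4 and cannot take up the charge by resonance. The forecaster inferred its barrier from this balance.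

The forecaster thought chloride a good leaving group and expected an adduct carrying it on a tetrahedral carbon to sit in a very shallow well at best. Because the reaction should be strongly activated and exothermic, the transition state should come somewhat early with respect to chloride departure. The forming C4-O7 bond should be long at that point, and the C4-Cl6 bond should be stretched only moderately, with charge flowing into the ring.

Behind energies and coordinates stands OrbMol v2 (a neural network potential). Barriers start from the two partners' complex, in gas-phase electronic energy. This step carries a barrier of 9.3 kcal/mol; the blind guess of 9.0 kcal/mol for the barrier lay 0.3 kcal/mol too low. Beside that barrier the step has a -28.1 kcal/mol reaction energy, between the two end minima, where the products remain together as one complex. Just one starting conformer and arrangement of the partners was followed.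

Now the bonds. Bond orders (Wiberg) and charges were computed with GFN2-xTB. The calculated structure has a C4-O7 bond order of 0.42 at the transition state, a C4-Cl6 bond order of 0.91 and a C3-O7 bond order of 1.25.

For the new bond the computation yields a C4-O7 length of 1.36 Å at the path's end. Against that stands C4-O7 measuring 1.88 Å at the saddle, and the forecast of 1.90 Å for C4-O7 lay 0.02 Å too long.

The bond to chlorine shows C4-Cl6 at 1.74 Å at the path's reactant end. Set beside it is C4-Cl6 measuring 1.78 Å in the transition structure. The guess of 1.95 Å for C4-Cl6 proved 0.17 Å too long. The potential was built to copy ωB97M-V with def2-TZVPD. One shift fitted to DFT on steps of this kind lowered the energy of the saddle point by three tenths of a kcal/mol.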